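The forecaster thought at once of a substitution at a methyl carbon, with an anion meeting a cation to give two neutral molecules. What can be read off the drawing is this: `[Br-:1].C[S@+:4](Cc1ccccc1)[CH3:7]>>[Br:1][CH3:7].C[S:4]Cc1ccccc1`. The bromide ion bears a negative formal charge. The sulfur S4 bears a positive one and carries two methyl groups and a benzyl group. C7 is one of the two methyl carbons. The bond Br1-C7 forms, and the bond C7-S4 breaks.

The forecaster reasoned that the complex of the two ions would give up some of the medium's support on the way to the transition state, so that the barrier from the complex should be neither tiny nor large. It reasoned that a methyl carbon is the most open centre there is, and that its three hydrogens should flatten easily. In the forecaster's view the positive sulfur should leave the bond to C7 polarised and weak, and the departing neutral sulfide should be a good leaving group. The benzyl group was thought to play no part in the transfer beyond a mild presence. Bromine being a large atom, the forming bond was expected to be long at the saddle point, and the breaking bond was expected to be stretched beyond its starting length. For a methyl group passed between two soft atoms the forecaster expected a symmetric arrangement, and its guess for the position of the transition state was central.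

What has to be known before any of this can be weighed? To begin with, the names: partner A is `[Br-:1]`, which bears Br1, and partner B is `C[S+:4]([CH3:7])Cc1ccccc1`, which bears S4 and C7. Then the geometry of the saddle point. Is it a true saddle point, and does it lie on a straight line of attack? The optimised structure has a single imaginary frequency of 443i cm-1, and it shows an angle Br1-C7-S4 of 179° at the transition state. How far apart are bromine and carbon there? The calculation finds Br1-C7 measuring 2.45 Å at the transition state, against Br1-C7 measuring 1.97 Å at the product end of the path. On this distance, the blind forecast of 2.50 Å for Br1-C7 at the transition state is 0.05 Å longer than the calculated value and counts as a hit. And the bond to sulfur? It starts with C7-S4 measuring 1.81 Å at the reactant end of the path and reaches C7-S4 measuring 2.44 Å at the transition state. The forecast of 2.30 Å for C7-S4 is 0.14 Å shorter than the calculated value and counts as a hit.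

Where on the way does the saddle point stand? That question calls for a measure of bonding. Here the bond orders are of Wiberg's kind, in the IAO basis and the charges are IAO charges, at B3LYP-D3(BJ)/ma-def2-SVP (with p functions on hydrogen). By that measure Br1-C7 has covered 50% of the way to its product bond order at the transition state, and C7-S4 has covered 59% of the way to its product bond order. In the same terms, on average the two forming and breaking bonds stand at 55% of their change in bond order. As to the position of the saddle point, the blind forecast that the transition state would be central holds: this is a central transition state.

How much electron density has moved by then? In the calculation partner A has given up 0.40 e of charge at the transition state.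

Now the height of the barrier, which needs a convention to be stated: what follows is electronic energy at ωB97M-V/def2-TZVP on geometries from B3LYP-D3(BJ)/ma-def2-SVP (with p functions on hydrogen) in a conductor-like polarizable continuum model of acetonitrile wherever nothing else is named, with each barrier counted from the complex of the two partners; the geometries were optimised in that medium too. What does it cost to bring each partner into its shape at the saddle point? The answer is that the electronic distortion energy of partner A at B3LYP-D3(BJ)/ma-def2-SVP (with p functions on hydrogen) in a conductor-like polarizable continuum model of acetonitrile, 0.0 kcal/mol, is smaller than that of partner B, 34.6 kcal/mol. How high, then, is the climb from the complex, and how does it depend on the functional? Across the methods tried, on the geometries optimised at B3LYP-D3(BJ)/ma-def2-SVP (with p functions on hydrogen), the saddle point's and those of the minima on both sides, the barrier in electronic energy above the complex of the two partners in a conductor-like polarizable continuum model of acetonitrile comes to 24.2 kcal/mol at B3LYP-D3(BJ)/ma-def2-SVP (with p functions on hydrogen), 24.7 kcal/mol at B3LYP-D3(BJ)/def2-TZVP, 29.6 kcal/mol at M06-2X/def2-TZVP, 31.5 kcal/mol at ωB97X-D/def2-TZVP and 30.3 kcal/mol at ωB97M-V/def2-TZVP. Against the figure named there at the end, the blind forecast of 18.0 kcal/mol for the barrier in electronic energy above the complex of the two partners at ωB97M-V/def2-TZVP//B3LYP-D3(BJ)/ma-def2-SVP (with p functions on hydrogen) in a conductor-like polarizable continuum model of acetonitrile lies 12.3 kcal/mol under the calculated value.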